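What stands on the reacting atoms? The ketene `[CH2:8]=[C:2]=O` offers two carbons: C2, the carbonyl carbon, bonded to oxygen, and C8, a methylene end with two hydrogens. The alkyne `C[C:9]#[C:7]SC` offers two more, joined by a triple bond. C7 bears a methylthio group, with the sulfur atom directly on it, and C9 bears a methyl group. The sulfur-bearing C7 is the heavier-group carbon, and the methyl-bearing C9 is the lighter-group carbon.

Which bonds can form? The ketene can add across the triple bond in two ways, and each way closes a four-membered ring. On the heavier-group carbon to carbonyl carbon path, `O=[C:2]=[CH2:8].CS[C:7]#[C:9]C>>CS[C:7]1=[C:9](C)[CH2:8][C:2]1=O`, C2-C7 and C8-C9 form. On the lighter-group carbon to carbonyl carbon path, `O=[C:2]=[CH2:8].CS[C:7]#[C:9]C>>CS[C:7]1=[C:9](C)[C:2](=O)[CH2:8]1`, C2-C9 and C8-C7 form. In both, C8-C2 drops to a single bond, and the triple bond becomes the double bond of the ring. The two products differ in one thing: the carbonyl carbon sits next to the sulfur-bearing carbon in one and next to the methyl-bearing carbon in the other.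

What could the structures alone say about the two barriers? The forecaster reasoned that a sulfur lone pair would push electron density onto the remote carbon C9. It reasoned that C9 would thus be the nucleophilic end. Attack of C9 on C2 should leave a developing positive charge on C7, and the adjacent sulfur should stabilise that charge well. Attack of C7 on C2 would put the charge on C9, and that carbon should have only weak support from its methyl group. The forecaster expected that the lighter-group carbon to carbonyl carbon path would have the lower barrier. The gap should be of the size typical of a heteroatom-controlled preference.

What follows is electronic energy at ωB97M-V/def2-TZVP on geometries from B3LYP-D3(BJ)/def2-SVP in the gas phase wherever nothing else is named, with each barrier counted from the separated molecules. Now the two barriers. The blind forecast that the lighter-group carbon to carbonyl carbon path would have the lower barrier holds: the barrier in electronic energy above the separated molecules at ωB97M-V/def2-TZVP//B3LYP-D3(BJ)/def2-SVP in the gas phase on the heavier-group carbon to carbonyl carbon path, 26.0 kcal/mol, is higher than that on the lighter-group carbon to carbonyl carbon path, 23.3 kcal/mol. The blind forecast of 6.0 kcal/mol for the gap by which the lighter-group carbon to carbonyl carbon path would lie below the other, both barriers taken in electronic energy above the separated molecules at ωB97M-V/def2-TZVP//B3LYP-D3(BJ)/def2-SVP in the gas phase, came out 3.3 kcal/mol too large.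

The lighter-group carbon to carbonyl carbon path is favoured over the heavier-group carbon to carbonyl carbon path, of the paths computed: the barrier in electronic energy above the separated molecules at ωB97M-V/def2-TZVP//B3LYP-D3(BJ)/def2-SVP in the gas phase of the heavier-group carbon to carbonyl carbon path lies 2.7 kcal/mol above that of the lighter-group carbon to carbonyl carbon path.

How far has each new bond come at its transition state? For the bonds and atoms that follow, by bond order is meant the Wiberg bond order in the IAO basis, by charge the IAO charge, at B3LYP-D3(BJ)/def2-SVP. Starting from the sulfur-bearing carbon, the calculation shows lengths of 2.55 Å for C8-C9 and 1.69 Å for C2-C7 at the transition state of the heavier-group carbon to carbonyl carbon path. At the transition state of the heavier-group carbon to carbonyl carbon path, C2-C7 is further along than C8-C9. Turning to the methyl-bearing carbon, the optimised structure has lengths of 2.63 Å for C8-C7 and 1.58 Å for C2-C9 at the transition state of the lighter-group carbon to carbonyl carbon path. At the transition state of the lighter-group carbon to carbonyl carbon path, C2-C9 is further along than C8-C7.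

Where do these two saddle points sit along their paths? The transition state is central in both paths.

What do the atoms carry at these two points? Take the methylene end. The charge on C8 at the transition state of the lighter-group carbon to carbonyl carbon path, -0.43 e, and that at the transition state of the heavier-group carbon to carbonyl carbon path, -0.43 e, are about the same. For the alkyne carbons, the calculation has C7 with a charge of -0.18 e at the transition state of the heavier-group carbon to carbonyl carbon path and C9 with a charge of 0.08 e. The other path brings C7 with a charge of -0.17 e at the transition state of the lighter-group carbon to carbonyl carbon path and C9 with a charge of 0.03 e.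

What do the paths end in? The products are `CSC1=C(C)CC1=O` and `CSC1=C(C)C(=O)C1`, in the order in which the paths were named. The reaction energy in electronic energy between the separate, relaxed molecules of the two sides at ωB97M-V/def2-TZVP//B3LYP-D3(BJ)/def2-SVP in the gas phase on the lighter-group carbon to carbonyl carbon path, -42.4 kcal/mol, is lower than that on the heavier-group carbon to carbonyl carbon path, -41.2 kcal/mol.

One further pair of barriers remains. The barrier in electronic energy above the separated molecules at B3LYP-D3(BJ)/def2-SVP in the gas phase on the heavier-group carbon to carbonyl carbon path, 19.1 kcal/mol, is higher than that on the lighter-group carbon to carbonyl carbon path, 14.7 kcal/mol.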